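The forecaster could see the structures, the bonds that change, the level, the medium and what was asked. It could see no number of the calculation: no energy, no length, no bond order.

Here is the step as drawn: `COC(=O)O[C:1]1=[CH:6][C@H:8](C)[S:5](=O)(=O)[CH2:7]1>>COC(=O)O[C:1](/[CH:6]=[CH:8]/C)=[CH2:7].O=[S:5]=O`.

As drawn, from left to right, this step is a cheletropic loss of sulfur dioxide from a 3-sulfolene to a diene.

Read the left side atom by atom. The ring has five members: C1, C6, C8, S5 and C7. C1 carries the oxygen of the carbonate ester and is double-bonded to C6. C8 carries a methyl group and is a stereocentre. S5 carries two oxygens and sits between C8 and C7. C7 is a methylene joined to C1.

On the right stand an open chain and sulfur dioxide. C8-S5 and C7-S5 both break, and S5 leaves with its two oxygens. C8-C6 rises to a double bond, C1-C7 rises to a double bond, and C6-C1 drops to a single bond. The chain then has two carbon-carbon double bonds, one between C1 and C7 and one between C6 and C8. The carbonate ester stays on C1 and the methyl group stays on C8.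

The forecaster reasoned that both carbon-sulfur bonds would lengthen together in a single transition state. It reasoned that the methyl group on C8 would stabilise positive or radical character as C8-S5 stretched. With no such group on C7, C7-S5 was expected to stretch less. Both bonds were expected to be stretched beyond a normal single bond, with C8-S5 the longer of the two. The oxygen on C1 was thought to donate into the new pi system. The forecaster argued that this donation should lower the barrier a little. The methyl group was expected to help the barrier as well. The forecaster judged that the transition state should lie roughly midway along the path. It pictured a diene not yet planar and sulfur dioxide still leaning over the ring. It concluded with one figure for the barrier, one for each length and a central transition state.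

Now the calculation, bonds before energies. Begin with the sulfur bonds in the ring, where the calculation has C8-S5 measuring 1.86 Å at the reactant end of the path and C7-S5 measuring 1.84 Å.

The optimised saddle point has C8-S5 measuring 2.45 Å at the transition state. The forecast of 2.48 Å for C8-S5 was 0.03 Å too long, which counts as a hit. Its partner bond comes next, and the same structure has C7-S5 measuring 2.16 Å. The forecast of 2.30 Å for C7-S5 was 0.14 Å too long, which counts as a hit.

Lengths give distances, and the next question is how far the bonding itself has changed. By bond order is meant the Wiberg bond order in the IAO basis, by charge the IAO charge, at B3LYP-D3(BJ)/def2-SVP. Of the bonds to sulfur, the saddle point keeps a bond order of 0.28 for C8-S5 at the transition state and a bond order of 0.43 for C7-S5. In the carbon chain the same structure carries a bond order of 1.40 for C8-C6, a bond order of 1.28 for C1-C7 and a bond order of 1.45 for C6-C1.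

Does the change come in one piece or in several? Along the path the bonds change in one stage. Counted as progress, C8-S5 stands at 62% of its change in bond order at the transition state, and C7-S5 stands at 44% of its change in bond order. The two breaking bonds have made 53% of their change in bond order on average, with a synchronicity of 0.84 at the transition state. On where the saddle point sits along the path, the blind forecast that the transition state would be central holds: the saddle point is central.

Charges come next, each atom at both ends of the comparison. On sulfur the calculation has S5 with a charge of 1.90 e at the reactant end of the path, then S5 with a charge of 1.51 e at the transition state. For the methylene end, C7 with a charge of -0.46 e at the reactant end of the path stands against C7 with a charge of -0.38 e at the transition state.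

That leaves the energies. What follows is electronic energy at ωB97M-V/def2-TZVP on geometries from B3LYP-D3(BJ)/def2-SVP in the gas phase wherever nothing else is named, with each barrier counted from the minimum at the reactant end of the path. For the step as a whole the calculation gives a reaction energy in electronic energy between the minima at the two ends of the path at ωB97M-V/def2-TZVP//B3LYP-D3(BJ)/def2-SVP in the gas phase that comes to 13.1 kcal/mol.

How high is the climb to the saddle point? The same path has a barrier in electronic energy above the minimum at the reactant end of the path at ωB97M-V/def2-TZVP//B3LYP-D3(BJ)/def2-SVP in the gas phase that comes to 32.3 kcal/mol. The blind forecast of 30.0 kcal/mol for the barrier in electronic energy above the minimum at the reactant end of the path at ωB97M-V/def2-TZVP//B3LYP-D3(BJ)/def2-SVP in the gas phase was 2.3 kcal/mol too low.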